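Which bonds form and which break in each of the two reactions drawn below, and what does the calculation find for each on the way from the separated molecules to the saddle point?

`[H]/[N:6]=[NH+:12]\[CH-:8]O.N[CH:10]=O>>N[C:10](=O)[NH:6][NH:12][CH2:8]O` is the first reaction, and `[O:14]=[C:9]=[CH2:13].N[NH:1][N+:2]#[C-:5]>>N[NH:1][C:9](=[O:14])[CH2:13][C:5]#[N:2]` is the second reaction.

Two molecules go into the first reaction. One is `[H]/[N:6]=[NH+:12]\[CH-:8]O`, a chain of three atoms, C8, N12 and N6. C8 bears a hydroxyl group, one hydrogen and a formal negative charge. N12 in the middle bears one hydrogen and a formal positive charge. N6 bears one hydrogen and is drawn with a double bond to N12. The two charges cancel, and the molecule is neutral overall. The other molecule is formamide, `N[CH:10]=O`: the carbonyl carbon C10 holds an oxygen by a double bond, an amino group, and the hydrogen H10. Counted off the drawings, the chain has four bonds to hydrogen and formamide has three, seven for the pair.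

Two bonds form and one breaks. N6-C10 forms, which joins the end nitrogen of the chain to the carbonyl carbon. C10-H10 breaks and C8-H10 forms, and with these two changes the hydrogen passes from the carbonyl carbon of formamide to the charged carbon of the chain. N6-N12 drops to a single bond. At the transition state the reacting atoms form a ring of five atoms: C8, N12, N6, C10 and H10. The product `N[C:10](=O)[NH:6][NH:12][CH2:8]O` is one open chain with no formal charge. C10 keeps its oxygen and its amino group and now stands between two nitrogens. N6 and N12 each bear one hydrogen and are joined by a single bond. C8 has become a methylene carbon that holds the hydroxyl group.

The level is ωB97M-V/def2-TZVP on geometries from B3LYP-D3(BJ)/def2-SVP in the gas phase throughout; each barrier is counted from the separated molecules. Temperature 298.15 K; zero-point and thermal terms from a frequency calculation at B3LYP-D3(BJ)/def2-SVP. The first reaction's barrier in kcal/mol: electronic energy 25.0; with zero-point energy 25.1; enthalpy 24.1; free energy (harmonic, 1 atm) 37.4; free energy (low modes after Grimme, 1 M) 35.7.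

The second reaction also takes in two molecules. One is ketene, `[O:14]=[C:9]=[CH2:13]`: C9 in the middle is doubly bonded to O14 on one side and to the methylene carbon C13 on the other. The other is `N[NH:1][N+:2]#[C-:5]`, an isocyano group on a chain of two nitrogens. C5 is the terminal carbon with a formal negative charge, drawn with a triple bond to N2, which has the formal positive charge. N2 is singly bonded to N1, and N1 bears one hydrogen and an amino group. Ketene has two bonds to hydrogen and its partner has three, five for the pair.

Here too two bonds form and one breaks, and every atom at these three bonds is carbon or nitrogen. N1-C9 forms, which puts the nitrogen on the middle carbon of ketene. C13-C5 forms, which ties the methylene carbon to the isocyano carbon. N1-N2 breaks, and the isocyano group is released from the nitrogen chain. C13-C9 drops to a single bond. In the product `N[NH:1][C:9](=[O:14])[CH2:13][C:5]#[N:2]`, C9 is a carbonyl carbon bonded to N1 and to C13. N1 keeps its hydrogen and its amino group. C13 is still a methylene carbon and links C9 to C5. C5 and N2 keep their triple bond and are now a cyano group, held through its carbon, with N2 at the free end. The formal charges are gone.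

The barrier of the second reaction, kind by kind, in kcal/mol: 23.3 (electronic energy), 25.4 (with zero-point energy), 24.2 (enthalpy), 37.0 (free energy, harmonic, 1 atm), 35.2 (free energy, low modes after Grimme, 1 M). From 1 atm to 1 M both free-energy barriers fall by 1.9 kcal/mol at 298.15 K (RT ln 24.46): in each reaction two molecules become one saddle point. The low modes' treatment after Grimme moves the first reaction's barrier by +0.2 and the second's by +0.1 kcal/mol in the last step, apart from the standard state.

Set side by side by the atoms at their changing bonds, one or more of the bonds that form or break in the first reaction end at a hydrogen atom, in the second reaction none does; both start from two molecules and end as one. The drawings show further things in common. In each, one partner is drawn with a formal positive charge on a nitrogen and a formal negative charge on a carbon, the other partner holds a carbon-oxygen double bond, and the product is an uncharged open chain. In each, a nitrogen becomes bonded to the carbon of the carbon-oxygen double bond, and the product has a carbonyl carbon next to a pair of singly bonded nitrogens. They part in much of the rest. The formamide reaction keeps its two labelled nitrogens joined and moves a hydrogen from one carbon to another. The ketene reaction breaks a nitrogen-nitrogen bond, makes a carbon-carbon bond, and leaves all five bonds to hydrogen where they were. One product ends in a hydroxymethyl group, the other in a cyano group.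

For the hydrogen transfer and the ketene addition in turn, zero-point energy shifts the first reaction's barrier by +0.1 and the second reaction's by +2.1 kcal/mol; 2.0 kcal/mol lies between the two steps, and the lower one is the first reaction's. Next to the bonds to hydrogen counted off the drawings, above 2,500 cm-1 the first reaction has seven modes in the two separate molecules and six at the saddle point, the second five and five; in both the first count equals the number of bonds to hydrogen atoms. Sorted by the calculation into two groups, the modes above 2,500 cm-1 move the first reaction's barrier by -4.2 and the second's by -0.3 kcal/mol: the first reaction's part is the lower by 3.9 kcal/mol; all other modes together move the first's by +4.3 and the second's by +2.4 kcal/mol. As in 72 of 100 pairs of this kind, the reaction with a hydrogen among the atoms whose bonds form or break has the lower zero-point step. The formamide reaction can be set among its computed relatives: among the 275 reactions from two molecules, where a hydrogen goes from carbon to carbon, the zero-point step has a median of -0.4 and its first and last tenth at -1.3 and +0.4 kcal/mol: the first reaction's, +0.1 kcal/mol, lies between these two tenths. Likewise for the ketene reaction, among the 528 reactions from two molecules with no hydrogen among the atoms whose bonds form or break the zero-point step has a median of +1.4 and its first and last tenth at +0.3 and +2.2 kcal/mol: the second reaction's, +2.1 kcal/mol, lies between these two tenths. Back at the two reactions themselves, the first reaction's barrier is the higher by 1.7 kcal/mol in electronic energy; in free energy (low modes after Grimme, 1 M) no more than 1.0 kcal/mol lies between the two.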